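Looking at `C/[C:5](=[N:1]/[CH:7]=O)[OH:9]`, the forecaster thought at once of a fragmentation through a small ring made of C5, N1, C7 and O9. The products are `C[C:5]#[N:1]` and `O=[CH:7][OH:9]`. Reading the drawn structures: the hydroxyl oxygen O9 sits on C5, and C5 is double-bonded to N1, which carries the formyl carbon C7. To get to the products, C7-O9 forms, C7-N1 breaks and C5-O9 breaks. The hydrogen on O9 stays on O9 throughout, and the methyl group stays on C5.

Now the forecaster's reasoning, in short. The forecaster argued that a four-centre reorganisation of heavy atoms has poor orbital overlap, and it reasoned that this should cost energy even with comfortable products. The forecaster judged both products to be well stabilised, and it thought the methyl group on C5 would help the developing cyano group by donating electron density. To the forecaster, C7 looked electrophilic enough for attack by O9, and N1 was thought to be a decent leaving partner. The forecaster concluded that the barrier should lie in the range it considered typical of concerted fragmentations of this type. For the geometry it expected a fairly symmetric ring. The breaking bond from C5 to O9 should be stretched past a normal single bond, and the forming bond from C7 to O9 should still be long. The forecaster pictured the oxygen roughly midway between its two carbon partners with the cyano group only partly made, so it guessed a transition state in the middle of the path.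

On to the computed saddle point, geometry before energy. The reacting atoms form a ring of four atoms, and the vibrational analysis has a single imaginary frequency of 673i cm-1. Within that mode, C5-O9 makes up 47% of the stretching of the three forming and breaking bonds in the imaginary mode. The new bond comes in as C7-O9 at 1.70 Å at the transition state, on its way to C7-O9 at 1.35 Å at the product end of the path. For this distance, the blind forecast of 1.80 Å for C7-O9 at the transition state came out 0.10 Å too long, which counts as a hit. The bond that lets the oxygen go starts with C5-O9 at 1.31 Å at the reactant end of the path and the optimised structure has C5-O9 at 1.81 Å at the transition state. The forecast of 1.85 Å for C5-O9 came out 0.04 Å too long, which counts as a hit. The remaining ring bond to track is the one from nitrogen to the formyl carbon, with C7-N1 at 1.37 Å at the reactant end of the path and C7-N1 at 1.81 Å at the transition state.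

How far along is each bond? A note on definitions for later: charges are IAO charges and bond orders are Wiberg bond orders in the IAO basis, at B3LYP-D3(BJ)/def2-SVP. The population analysis shows a bond order of 0.55 for C7-O9 at the transition state and a bond order of 2.31 for C5-N1. For the two breaking bonds, the bond order of C7-N1 at the transition state, 0.47, and that of C5-O9, 0.42, are about the same. In terms of progress, C7-O9 has made 50% of its change in bond order at the transition state, while C5-O9 has made 66% of its change in bond order. Over the set, the three forming and breaking bonds have made 59% of their change in bond order on average. Regarding where the saddle point lies on the path: the blind forecast that the transition state would be central holds: this is a central transition state. Also worth noting that the path has a single stage.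

Charges, each beside its starting value: O9 carries -0.43 e on O9 at the reactant end of the path and -0.54 e on O9 at the transition state. C5 has 0.43 e on C5 at the reactant end of the path and 0.29 e on C5 at the transition state.

Finally the energies. Convention for my notes: the level is M06-2X/def2-TZVP//B3LYP-D3(BJ)/def2-SVP in the gas phase and the energies are given in electronic energy, unless something else is named; a barrier is counted from the minimum at the reactant end of the path. Between the two ends the calculation finds a reaction energy in electronic energy between the minima at the two ends of the path at M06-2X/def2-TZVP//B3LYP-D3(BJ)/def2-SVP in the gas phase that comes to 6.5 kcal/mol. Getting over the four-membered saddle point takes a barrier of 69.9 kcal/mol in electronic energy above the minimum at the reactant end of the path at M06-2X/def2-TZVP//B3LYP-D3(BJ)/def2-SVP in the gas phase. Against that number, the blind forecast of 42.0 kcal/mol for the barrier in electronic energy above the minimum at the reactant end of the path at M06-2X/def2-TZVP//B3LYP-D3(BJ)/def2-SVP in the gas phase came out 27.9 kcal/mol too low.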